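Let us start with what stands on the board. The reactant `C/[N:7]=[CH:3]\[C:8](O)=[O:4]` is an open chain of four reacting atoms: N7, C3, C8 and O4. N7 carries a methyl group and is drawn with a double bond to C3. C3 bears a hydrogen and is joined to C8, the carbon of the acid group. C8 carries a hydroxyl group and is drawn with a double bond to O4. The product `C[n:7]1[o:4][c:8](O)[cH:3]1` is a four-membered ring. The one new bond is N7-O4, which closes that ring. As drawn, C3-N7 drops to a single bond, C8-C3 rises to a double bond, and C8-O4 drops to a single bond. No bond breaks. The methyl group and the hydroxyl group stay where they are.

What would one say from the structures alone? The forecaster reasoned that the small ring and its weak nitrogen-oxygen link should give back too little for the two pi bonds given up. The forecaster thought that the ring closure should cost energy overall. From this it reasoned that the crest should come when the two ends have almost joined, and that the barrier should stand only a short way above the product. With one bond forming and nothing breaking, the forecaster expected one continuous passage over one crest.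

Now we walk along the path, and we agree on our conventions: energies are given in electronic energy at B3LYP-D3(BJ)/def2-SVP in the gas phase, unless something else is named, and a barrier is counted from the minimum at the reactant end of the path. For the bonds, the bond orders are of Wiberg's kind, in the IAO basis and the charges are IAO charges.

We look at the gap between the nitrogen and the carbonyl oxygen near the start of the stretch: at 7% of the stretch of the path in which the bonds change the electronic energy at B3LYP-D3(BJ)/def2-SVP in the gas phase is 67.6 kcal/mol above the minimum at the reactant end of the path, with N7-O4 at 2.11 Å (bond order 0.12).

Next we ask where the top is and how the two ends stand there. In the calculation, the transition state lies at 49% of the stretch of the path in which the bonds change. The distance to watch is again the one across the ring: at 49% of the stretch of the path in which the bonds change the electronic energy at B3LYP-D3(BJ)/def2-SVP in the gas phase is 85.8 kcal/mol above the minimum at the reactant end of the path, with N7-O4 at 1.89 Å (bond order 0.56).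

How high is the top, then? The path's own crest corresponds to an 85.8 kcal/mol barrier in electronic energy above the minimum at the reactant end of the path at B3LYP-D3(BJ)/def2-SVP in the gas phase. A single-point energy on the same geometries yields an 85.4 kcal/mol barrier in electronic energy above the minimum at the reactant end of the path at ωB97M-V/def2-TZVP//B3LYP-D3(BJ)/def2-SVP in the gas phase.

That leaves the three open items on the board. On the height, the blind forecast of 52.0 kcal/mol for the barrier in electronic energy above the minimum at the reactant end of the path at B3LYP-D3(BJ)/def2-SVP in the gas phase was 33.8 kcal/mol too low. The blind forecast that the transition state would be late does not hold: judged by how far the bond changes have come, the transition state is central. And for the course of the path as a whole, the forecast that the path would run in one stage holds: the path has a single stage.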